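Which bonds have to change in `C[C:6]1(C)[CH:1]=[CH:5][CH:9]=[C:4](c2ccccc2F)[S:7]1>>C[C:6](C)=[CH:1]/[CH:5]=[CH:9]\[C:4](c1ccccc1F)=[S:7]`? S7-C6 breaks. The drawing shows no new link between atoms that stand apart in the reactant. The drawn ring has six atoms, one of them sulfur, and the rest of the change is a shift of double bonds along that chain of atoms. S7-C4 rises to a double bond, C6-C1 rises to a double bond, and C5-C9 rises to a double bond. C1-C5 drops to a single bond, and C9-C4 drops to a single bond. C6 carries two methyl groups and C4 carries the ortho-fluorophenyl ring, and the drawing leaves the bonds inside these groups as they are.

The step drawn here, read from left to right, is a six-electron ring opening of a 2H-thiopyran, in which the bond from sulfur to the saturated ring carbon breaks, to an open-chain thiocarbonyl compound with a cis middle double bond.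

The drawing tells which bonds change. It cannot tell what the change costs. What has to be known? How high is the pass between the ring and the open chain? What kind of energy is being quoted, and from which structure is it counted? Does the figure stay put when the method changes?

Start by fixing the terms: energies are given in electronic energy at ωB97M-V/def2-TZVP//B3LYP-D3(BJ)/def2-SVP in the gas phase, unless something else is named, and a barrier is counted from the reactant at its lowest located minimum. The saddle point between the ring and the open chain then has a barrier in electronic energy above the reactant at its lowest located minimum at ωB97M-V/def2-TZVP//B3LYP-D3(BJ)/def2-SVP in the gas phase that comes to 32.3 kcal/mol.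

Now the starting point. One molecule reacts here, so separated partners play no part in this count. A path, however, has an end of its own, the minimum that it reaches on the reactant side. What does a count from that end give? The second count comes to a barrier in electronic energy above the minimum at the reactant end of the path at ωB97M-V/def2-TZVP//B3LYP-D3(BJ)/def2-SVP in the gas phase that comes to 32.3 kcal/mol.

Next, the method. What happens to the height when the structures stay untouched and only the energy evaluation is replaced? Keeping the structures of the saddle point and of the minima on both sides as B3LYP-D3(BJ)/def2-SVP gave them, the barrier in electronic energy above the reactant at its lowest located minimum in the gas phase is 24.8 kcal/mol at B3LYP-D3(BJ)/def2-SVP, 30.6 kcal/mol at M06-2X/6-31G(d), 29.0 kcal/mol at PBE0-D3(BJ)/def2-SVP, 29.6 kcal/mol at PBE0-D3(BJ)/def2-TZVP and 32.3 kcal/mol at ωB97M-V/def2-TZVP.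

One of these levels supplied the geometries. How far do three of the others stand from it? For this ring opening, set against B3LYP-D3(BJ)/def2-SVP, M06-2X/6-31G(d)//B3LYP-D3(BJ)/def2-SVP raises the barrier, counted from the reactant at its lowest located minimum, by 5.8 kcal/mol, both in electronic energy in the gas phase. For the same saddle point, set against B3LYP-D3(BJ)/def2-SVP, PBE0-D3(BJ)/def2-SVP//B3LYP-D3(BJ)/def2-SVP raises the barrier, counted from the reactant at its lowest located minimum, by 4.2 kcal/mol, both in electronic energy in the gas phase. And for those geometries once again, set against B3LYP-D3(BJ)/def2-SVP, PBE0-D3(BJ)/def2-TZVP//B3LYP-D3(BJ)/def2-SVP raises the barrier, counted from the reactant at its lowest located minimum, by 4.8 kcal/mol, both in electronic energy in the gas phase.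

One question remains: where does the step lead, once the open chain is reached?

The step has a reaction energy in electronic energy between the minima at the two ends of the path at B3LYP-D3(BJ)/def2-SVP in the gas phase that comes to 19.1 kcal/mol.

The step also has a reaction energy in electronic energy between the minima at the two ends of the path at ωB97M-V/def2-TZVP//B3LYP-D3(BJ)/def2-SVP in the gas phase that comes to 24.5 kcal/mol.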